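`[CoH:3]<-1(<-[C-]#[O+])(<-[C-]#[O+])(<-[CH:2](Cn2c(nn(c2=S)CN2CCC(C)CC2)-c2sccc2)=[CH2:1]1)<-[P:4](C)(C)C`

Next to Co3 sit H3 and the alkene C1-C2, whose C2 carries a methylene link to a triazolethione ring with thienyl and methylpiperidinylmethyl groups. The step is drawn here: `[CoH:3]<-1(<-[C-]#[O+])(<-[C-]#[O+])(<-[CH:2](Cn2c(nn(c2=S)CN2CCC(C)CC2)-c2sccc2)=[CH2:1]1)<-[P:4](C)(C)C>>[Co:3](<-[C-]#[O+])(<-[C-]#[O+])(<-[P:4](C)(C)C)[CH2:1][CH2:2]Cn1c(n(nc1-c1cccs1)CN1CCC(C)CC1)=S`. Arrows mark atoms through which ligands lend electrons to the metal, and neighbouring carbons with arrows are held side-on as one unit. The step is a hydride shift from cobalt to the inner carbon of a bound alkene. In the starting complex Co3 carries trimethylphosphine and two carbon monoxide ligands. Both geometries and energies were obtained with OrbMol v2, a neural network potential; OrbMol v2 was fitted to ωB97M-V/def2-TZVPD, and a small network trained at this level on similar steps corrected geometries and energies alike. No other reactive group of the molecule was tried.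

The forecaster saw the drawing, the kind of step, the method and a note on the starting form, but no number. The forecaster read the start as an electron-saturated metal centre and reasoned that the alkene had to turn and the hydride had to bend away before H3 could reach C2. It judged that this turning cost part of the back-donation from the electron-rich metal, which argued for a larger barrier than an already aligned alkene requires. It also reasoned that the phosphine made the hydride somewhat more mobile and that hydrogen migration on cobalt is intrinsically easy. The forecaster expected the heterocycle, far out on its methylene link, to add little crowding at C2. For the product it expected an unsaturated alkyl held only by a weak agostic contact, and it judged the step mildly uphill, with a carbon-hydrogen bond gained against the loss of the alkene hold and the metal-hydrogen bond. It expected a fairly late but still hydride-like saddle point, with the hydrogen staying near the metal and its new bond to C2 still long.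

The complex was treated as a singlet throughout. One arrangement of the ligands was computed. The scale is gas-phase electronic energy, from the starting minimum. This step has a 9.8 kcal/mol barrier. The barrier is that of a single initial conformer. Counted from the start, the final form is 2.9 kcal/mol higher. The profile holds 6.9 kcal/mol for the reverse step. Zero-point energy is not part of the electronic energies, and a hydrogen moves in this step.

C2-H3 forms, and Co3-H3 and Co3-C2 pass into an agostic contact. At the saddle point C2-H3 is 1.57 Å, in the second minimum 1.18 Å. Co3-H3 comes to 1.48 Å at the saddle, against 1.46 Å in the first minimum and 1.70 Å in the second minimum. In the first minimum Co3-C2 is 2.07 Å, at the saddle point 2.07 Å, in the second minimum 2.19 Å. In the first minimum C2-C1 is 1.40 Å, at the saddle point 1.42 Å, in the second minimum 1.49 Å. Co3-C1 is 2.02 Å at the saddle point and 1.96 Å in the second minimum. At the transition state the angle C1-Co3-H3 comes to 83°, and at the transition state the angle Co3-H3-C2 comes to 85°. The alkene starts turned across the bond from Co3 to H3 and has not fully lined up at the saddle point. At the start P4 stands opposite H3 on Co3, and at the end it stands beside H3. At the end H3 and C2 are held by Co3 in an agostic contact that is not drawn.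

For the barrier the guess stood at 11.0 kcal/mol, 1.2 kcal/mol too high. On end minus start the forecaster offered 4.0 kcal/mol, which is 1.1 kcal/mol too high. The guess for C2-H3 in the transition state, 1.68 Å, ended up 0.11 Å too long. The guess for Co3-H3 at the transition state, 1.52 Å, came out 0.04 Å too long. The drawing fixed which carbon ends on cobalt, and the calculation did not choose it.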